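`COc1cccc([C:8]2=[CH:4][C:6](=O)[C@H:7]2OC)c1`

Which groups sit on the atoms that react? The reactant holds a four-membered carbon ring. C7 carries a methoxy group and a hydrogen, and it is bonded to the carbonyl carbon C6 and to C8. C8 carries a methoxyphenyl ring and stands in a double bond to C4, which bears one hydrogen and is bonded to C6.

What has to change? The reaction as drawn is `COc1cccc([C:8]2=[CH:4][C:6](=O)[C@H:7]2OC)c1>>COc1cccc(/[C:8]([CH:4]=[C:6]=O)=[CH:7]/OC)c1`. C6-C7 breaks. C4-C8 drops to a single bond, C6-C4 rises to a double bond, and C8-C7 rises to a double bond. On the right of the drawing, C6 is the central carbon of a ketene, and C7 keeps its methoxy group. The step drawn here, read from left to right, is an electrocyclic ring opening of a cyclobutenone to a vinylketene.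

What should the path look like? The forecaster reasoned that the ring would open in a single concerted pericyclic process with no intermediate. It expected the transition state to be central. The forecaster argued that the methoxy group on C7 should lower the barrier as a donor at the breaking carbon. It thought that the aryl group on C8 would stay conjugated and would give extra stabilization of the transition state.

In what terms are the numbers given? Energies are given in electronic energy at B3LYP-D3(BJ)/def2-SVP in the gas phase, unless something else is named, and a barrier is counted from the minimum at the reactant end of the path. The bond orders are of Wiberg's kind, in the IAO basis.

The bond to read along the path is C6-C7. At 1% of the stretch of the path in which the bonds change the electronic energy at B3LYP-D3(BJ)/def2-SVP in the gas phase is 13.8 kcal/mol above the minimum at the reactant end of the path, with C6-C7 at 1.67 Å (bond order 0.84).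

Where does the transition state lie? The transition state comes at 50% of the stretch of the path in which the bonds change. The blind forecast that the transition state would be central holds: judged by how far the bond changes have come, the transition state is central.

How high is the barrier? The calculation finds a barrier in electronic energy above the minimum at the reactant end of the path at B3LYP-D3(BJ)/def2-SVP in the gas phase that comes to 33.3 kcal/mol. Beside it stands a barrier in electronic energy above the minimum at the reactant end of the path at ωB97M-V/def2-TZVP//B3LYP-D3(BJ)/def2-SVP in the gas phase that comes to 37.4 kcal/mol. The blind forecast of 27.0 kcal/mol for the barrier in electronic energy above the minimum at the reactant end of the path at B3LYP-D3(BJ)/def2-SVP in the gas phase was 6.3 kcal/mol too low.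

How many stages does the path have? The blind forecast that the path would run in one stage holds: the path has a single stage.

What remains of C6-C7 on the other side of the transition state? At 74% of the stretch of the path in which the bonds change the electronic energy at B3LYP-D3(BJ)/def2-SVP in the gas phase is 27.8 kcal/mol above the minimum at the reactant end of the path, with C6-C7 at 2.33 Å (bond order 0.18).

At 74% of that stretch the path is not yet at its end: the energy there lies 25.5 kcal/mol above the minimum at the product end of the path. The step carries a reaction energy in electronic energy between the minima at the two ends of the path at B3LYP-D3(BJ)/def2-SVP in the gas phase that comes to 2.3 kcal/mol.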